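In the drawn reaction, `O=[S@:2](c1c(F)c(F)c(F)c(F)c1F)[O:7][CH2:4][C:6](Cl)=[CH2:8]>>O=[S:2](c1c(F)c(F)c(F)c(F)c1F)([CH2:8][C:6](Cl)=[CH2:4])=[O:7]`, the sulfur S2 bears a pentafluorophenyl ring and a doubly bonded oxygen beside the singly bonded oxygen O7, and a chlorine sits on the alkene carbon C6. As drawn, from left to right, this step is a [2,3] rearrangement of an allyl sulfinate to an allyl sulfone.

The reactant is a sulfinate ester with a stereo mark at S2. O7 joins S2 to the methylene carbon C4, C4 is bonded to C6, and C6 carries a double bond to the terminal methylene carbon C8. The chain S2, O7, C4, C6, C8 is open in this molecule, with the sulfur at one end and the alkene terminus at the other. Along this chain, C4-O7 breaks and the new bond C8-S2 forms, joining the terminal carbon directly to the sulfur. Within the three-carbon unit, C8-C6 drops to a single bond and C6-C4 rises to a double bond. O7-S2 rises to a double bond as well. The product is a sulfone: S2 now bears two doubly bonded oxygens, the pentafluorophenyl ring and the methylene carbon C8, and it has lost its stereo mark. C4 is now the terminal methylene carbon of the alkene, and the chlorine-bearing C6 links it to C8. At the saddle point the reacting atoms S2, O7, C4, C6 and C8 form a ring of five atoms.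

Both barriers are electronic energies in the gas phase, counted from the reactant at its lowest located minimum, on geometries from B3LYP-D3(BJ)/def2-SVP. This step's barrier reads 38.5 kcal/mol at B3LYP/def2-SVP and 40.6 kcal/mol at B3LYP-D3(BJ)/def2-SVP, a move by +2.1 kcal/mol. The median move among 98 steps of its class computed alike is -1.2 kcal/mol; between -2.2 kcal/mol and +0.3 kcal/mol fall eight of ten moves: this step lies over the upper end of that span. The class moves by -1.2 kcal/mol in the median, by less than its allowance; on a single step the median may help or not; the B3LYP-D3(BJ)/def2-SVP barrier of a next step computed alike is estimated from its B3LYP/def2-SVP barrier by adding the class's median, and 1.5 kcal/mol is the allowance: eight of ten or more of the steps counted came within the allowance. With no median added, this step's two barriers, 38.5 kcal/mol and 40.6 kcal/mol, are 2.1 kcal/mol apart; the median puts the sum at 37.3 kcal/mol, a distance of 3.3 kcal/mol: outside the allowance; for this one step adding the median widens the miss. None of the 98 steps counted is this step.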